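Start with what the forecaster could see, and what it could not. It had the drawn structures, the bonds that were to change, the level, the medium and the question put to it. It had no number from the calculation, so you should stand where it stood and look at the reaction as drawn: `FC(F)(F)Oc1ccc([C:2]#[N+:1][S-:8])cc1.Cl[C:9]#[CH:3]>>FC(F)(F)Oc1ccc(-[c:2]2[n:1][s:8][cH:3][c:9]2Cl)cc1`.

As drawn, from left to right, this step is a 1,3-dipolar cycloaddition of a nitrile sulfide to an alkyne.

Partner A is `FC(F)(F)Oc1ccc([C:2]#[N+:1][S-:8])cc1`, which bears N1, C2 and S8, and partner B is `[CH:3]#[C:9]Cl`, which bears C3 and C9.

What can you read off the drawing? C2 sits on a benzene ring, and the para position of that ring bears the trifluoromethoxy group. C2 is triply bonded to N1, N1 carries a formal positive charge, and S8 at the end of the chain carries a formal negative charge. In partner B, C9 bears the chlorine, C3 bears the hydrogen, and the two carbons share a triple bond. Two new bonds form, C2-C9 and S8-C3, and the product carries a five-membered ring.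

What would you reason from that alone? The forecaster reasoned that the dipole would stay nucleophilic and that the alkyne would be somewhat electron-poor. It reasoned that the larger orbital coefficients would pair S8 with C3 and C2 with C9. The forecaster inferred its figure for the barrier from that pairing. The forecaster reasoned that the large sulfur atom would hold S8-C3 stretched well beyond its final length. It reasoned that C2-C9 between two smaller atoms would be the tighter contact. The forecaster judged the step strongly exothermic, so the transition state should come early along the path.

Now leave the drawing and turn to the calculation. Barriers are counted from the separated molecules; unless something else is named they are given in electronic energy, in the gas phase, at M06-2X/def2-TZVP//B3LYP-D3(BJ)/def2-SVP. For the two ends of the step, the calculation has a reaction energy in electronic energy between the separate, relaxed molecules of the two sides at M06-2X/def2-TZVP//B3LYP-D3(BJ)/def2-SVP in the gas phase that comes to -84.0 kcal/mol.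

Which pair of frontier orbitals lies closer in energy? The gap from the HOMO of partner B to the LUMO of partner A at B3LYP-D3(BJ)/def2-SVP, 5.4 eV, is smaller than the gap from the HOMO of partner A to the LUMO of partner B at B3LYP-D3(BJ)/def2-SVP, 6.8 eV.

How high is the climb? The barrier in electronic energy above the separated molecules in the gas phase, always with the saddle point and the minima on both sides as optimised at B3LYP-D3(BJ)/def2-SVP, comes to 8.3 kcal/mol at B3LYP-D3(BJ)/def2-SVP, 12.6 kcal/mol at M06-2X/6-311+G(d,p), 12.7 kcal/mol at M06-2X/6-31G(d), 13.6 kcal/mol at ωB97X-D/6-311+G(d,p) and 14.2 kcal/mol at M06-2X/def2-TZVP. The blind forecast of 9.5 kcal/mol for the barrier in electronic energy above the separated molecules at M06-2X/def2-TZVP//B3LYP-D3(BJ)/def2-SVP in the gas phase lies 4.7 kcal/mol under the calculated value.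

What does the saddle point look like? The optimised structure has a single imaginary frequency of 394i cm-1, and along the path the bonds change in one stage. Take the carbon-carbon contact: the path ends with C2-C9 measuring 1.45 Å at the product end of the path, and the saddle point has C2-C9 measuring 2.38 Å at the transition state. The forecast of 2.25 Å for C2-C9 is 0.13 Å shorter than the calculated value and counts as a hit.

Now the sulfur contact. In the ring you have S8-C3 measuring 1.72 Å at the product end of the path, and the saddle point stands with S8-C3 measuring 2.67 Å at the transition state. The forecast of 2.50 Å for S8-C3 is 0.17 Å shorter than the calculated value.

How far have the bonds come? The charges are IAO charges and the bond orders are of Wiberg's kind, in the IAO basis, at B3LYP-D3(BJ)/def2-SVP. The new contacts show C2-C9 with a bond order of 0.21 at the transition state and S8-C3 with a bond order of 0.25. Inside the partners you find C2-N1 with a bond order of 2.18 and C9-C3 with a bond order of 2.57.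

And the sulfur atom itself? The computed charges give S8 with a charge of -0.10 e at the reactant end of the path and S8 with a charge of 0.06 e at the transition state.

Now put the bond orders on a scale for yourself. C2-C9 stands at 17% of its change in bond order, and S8-C3 stands at 21% of its change in bond order. The structure has a synchronicity of 0.91 at the transition state. On average the two forming bonds stand at 19% of their change in bond order at the transition state. The blind forecast that the transition state would be early holds: this is an early transition state.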